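`C[C:5]1=[C:8](c2c(F)c(F)c(F)c(F)c2F)[CH2:3][S:4](=O)(=O)[CH2:7]1`

The sulfonyl sulfur S4 carries two oxygens and sits between two methylene carbons, C3 and C7, in the reactant of `C[C:5]1=[C:8](c2c(F)c(F)c(F)c(F)c2F)[CH2:3][S:4](=O)(=O)[CH2:7]1>>C[C:5]([C:8](c1c(F)c(F)c(F)c(F)c1F)=[CH2:3])=[CH2:7].O=[S:4]=O`.

The step drawn here, read from left to right, is a cheletropic loss of sulfur dioxide from a 3-sulfolene to a diene.

The reactant `C[C:5]1=[C:8](c2c(F)c(F)c(F)c(F)c2F)[CH2:3][S:4](=O)(=O)[CH2:7]1` is a five-membered ring holding one sulfur and four carbons. A double bond joins C8 and C5, the two ring carbons that are bonded to no sulfur, and neither of them carries a hydrogen. C8 carries a pentafluorophenyl group, a benzene ring with a fluorine on each of its five free positions, and it is bonded to C3. C5 carries a methyl group and is bonded to C7. The two halves of the ring are unlike as drawn: C3 has the carbon with the pentafluorophenyl group as its neighbour, C7 the carbon with the methyl group.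

The right side holds two separate molecules. One is the open-chain diene `[CH2:7]=[C:5](C)[C:8](=[CH2:3])c1c(F)c(F)c(F)c(F)c1F`, with C3 and C7 as its two methylene ends. The other is sulfur dioxide `O=[S:4]=O`, made up of S4 and its two oxygens. Both bonds from sulfur to carbon are gone on the product side: C3-S4 breaks and C7-S4 breaks. Along the carbon chain, C3-C8 rises to a double bond, C5-C7 rises to a double bond, and C8-C5 drops to a single bond.

A reaction energy is the difference between the separate, relaxed molecules of the two sides; the comparison is of electronic energies in the gas phase; one set of geometries, optimised at B3LYP-D3(BJ)/def2-SVP, serves both levels. The reaction energy of this step is 10.6 kcal/mol at B3LYP-D3(BJ)/def2-SVP, 15.4 kcal/mol at B3LYP-D3(BJ)/def2-TZVP, a shift of +4.8 kcal/mol. Within the class, over 493 counted steps, the shift has its median at +4.1 kcal/mol; +2.3 kcal/mol to +5.6 kcal/mol holds eight of ten; this step, one of those counted, lies inside that span. On a further step of the class, the estimate of the reaction energy at B3LYP-D3(BJ)/def2-TZVP is the value at B3LYP-D3(BJ)/def2-SVP plus 4.1 kcal/mol; 1.8 kcal/mol is the margin, that span's farthest reach from its median; the margin tells how well the one level can stand in for the other in this class, not how accurate either is. For this step the rule yields 10.6 kcal/mol plus 4.1 kcal/mol, that is 14.7 kcal/mol; at B3LYP-D3(BJ)/def2-TZVP the calculation gives 15.4 kcal/mol; the difference, 0.7 kcal/mol, is inside the margin.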